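Notes to self on the ring closure of `N/C=C/C(O)=N/N` to `NC1C=C(O)N1N`. The forecaster thought at once of a four-electron electrocyclic closure. It reasoned that the two ends of the chain would have to twist in the same sense to overlap.

What the drawing says, before anything else. In `N/[N:6]=[C:1](O)/[CH:5]=[CH:2]/N` the chain runs N6, C1, C5, C2. N6 carries an amino group, C1 a hydroxyl group, C2 another amino group. C2-N6 forms, and that gives the four-membered ring of `N[N:6]1[C:1](O)=[CH:5][CH:2]1N`. C5-C2 drops to a single bond. C1-C5 rises to a double bond. C1-N6 drops to a single bond.

Now the forecast, kept short. The forecaster reasoned that the open chain would be a conjugated push-pull system, and that closing the ring should give this conjugation up. It reasoned further that the small ring with its internal double bond should cost energy, so the step was expected to be endothermic. From that the forecaster inferred a late transition state, and it pictured the new bond as already fairly short there. For the barrier, the forecaster thought of the parent closure of a plain diene, which it judged to be high through torsion and lost conjugation. The polar character of the closing bond was expected to take something off that height. The guessed barrier should therefore sit somewhat under the parent value.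

On to the calculation, geometry before energy. On the course of the path, the path runs in one stage, and at the saddle point the reacting atoms form a ring of four atoms. The optimised saddle point has C2-N6 at 1.95 Å at the transition state. The forecast of 1.95 Å for C2-N6 is exactly the calculated value and counts as a hit. For reference, the same contact ends as C2-N6 at 1.56 Å at the product end of the path.

A convention to keep in mind for the next block: the bond orders are of Wiberg's kind, in the IAO basis and the charges are IAO charges, at B3LYP-D3(BJ)/def2-SVP. The saddle point shows a C2-N6 bond order of 0.51 at the transition state and a C5-C2 bond order of 1.13. The other two ring bonds come with a C1-C5 bond order of 1.49 and a C1-N6 bond order of 1.24. As a share of its way, C2-N6 stands at 58% of its change in bond order. Where the saddle point lies on the path: the blind forecast that the transition state would be late does not hold: the saddle point is central.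

Charges on the two atoms that join, each at both places. C2 carries 0.02 e on C2 at the reactant end of the path and then 0.10 e on C2 at the transition state. N6 carries -0.38 e on N6 at the reactant end of the path and then -0.30 e on N6 at the transition state.

Energies now, and the convention for them: unless something else is named, an energy here is an electronic energy at ωB97M-V/def2-TZVP on geometries from B3LYP-D3(BJ)/def2-SVP in the gas phase, and a barrier is counted from the minimum at the reactant end of the path. Between the two ends the calculation finds a 27.5 kcal/mol reaction energy in electronic energy between the minima at the two ends of the path at ωB97M-V/def2-TZVP//B3LYP-D3(BJ)/def2-SVP in the gas phase. Two other functionals as a cross-check on the climb: one yields a barrier of 37.9 kcal/mol in electronic energy above the minimum at the reactant end of the path at B3LYP-D3(BJ)/def2-SVP in the gas phase. The second yields a barrier of 37.7 kcal/mol in electronic energy above the minimum at the reactant end of the path at M06-2X/def2-TZVP//B3LYP-D3(BJ)/def2-SVP in the gas phase. The number I will carry forward is a barrier of 37.1 kcal/mol in electronic energy above the minimum at the reactant end of the path at ωB97M-V/def2-TZVP//B3LYP-D3(BJ)/def2-SVP in the gas phase. On the height of the climb, the blind forecast of 38.0 kcal/mol for the barrier in electronic energy above the minimum at the reactant end of the path at ωB97M-V/def2-TZVP//B3LYP-D3(BJ)/def2-SVP in the gas phase lies 0.9 kcal/mol over the calculated value and counts as a hit.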